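Two bonds are at stake in `c1cccc(c1)C1(c2ccccc2)C(N(C[N:7](C)C)C(N1)=O)=O.[CH2:5](C=C)[Br:1]>>C1(c2ccccc2)(c2ccccc2)C(N(C(=O)N1)C[N+:7](C)([CH2:5]C=C)C)=O.[Br-:1]`: N7-C5 forms and C5-Br1 breaks. The change drawn is an SN2 attack on an alkyl halide by a tertiary amine. On the left stand two neutral molecules, the substrate with its tertiary nitrogen N7 and the allyl bromide with C5 bearing Br1; on the right stand a cation with four carbons on N7 and a bromide ion.

One saddle point lies between these two sides, but what does its height mean? Which kind of energy is being quoted, and which zero is it counted from? How far apart do the answers lie? The convention comes next: the scale is gas-phase electronic energy, from the isolated molecules, where nothing else is named. Both energies and geometries were obtained with OrbMol v2 (a neural network potential).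

What does the bare height come to? The calculation assigns the step an 18.7 kcal/mol barrier above the isolated molecules, in electronic energy. Is that the number to carry forward? A sceptic has to ask what becomes of it once vibrations and a standard state enter. The free energy used for this needs one definition. The treatment of low modes after Grimme places the entropy of each vibration between that of a harmonic oscillator and that of a free rotor, the softer vibrations closer to the rotor, while zero-point energy and enthalpy stay harmonic. Free energy (Grimme's treatment of low modes, at 298 K and 1 atm) instead of electronic energy raises the barrier from the isolated molecules by 15.0 kcal/mol. Computed this way, the step has a 33.7 kcal/mol barrier above the isolated molecules, in free energy. The path was followed from a single starting conformer.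

One question is left: what is the zero? It can be the two molecules apart, or the two molecules held as a pair. For the pair, the same saddle point shows a 27.0 kcal/mol barrier above the two partners' complex, in electronic energy. Counting from the partners' complex instead of the separated molecules puts 8.3 kcal/mol on the electronic barrier. And in free energy the computation gives a 28.8 kcal/mol barrier above the complex of both partners, in free energy. The potential stands in for ωB97M-V in def2-TZVPD.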